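`O=[c:8]1[o:1][c:4](-c2ccc(OC(F)(F)F)s2)[n:7][s:3]1`

On C4 of this ring sits a thiophene, which itself carries a trifluoromethoxy group, and on C8 sits a carbonyl oxygen. The ring has five atoms, C8, O1, C4, N7 and S3 in turn, so C4 is bonded to O1 and N7 while C8 is bonded to O1 and S3. Drawn out with its labels, the reaction is `O=[c:8]1[o:1][c:4](-c2ccc(OC(F)(F)F)s2)[n:7][s:3]1>>O=[C:8]=[O:1].FC(F)(F)Oc1ccc([C:4]#[N+:7][S-:3])s1`. As drawn, from left to right, this step is a loss of carbon dioxide from a 1,3,4-oxathiazol-2-one to a nitrile sulfide. Two ring bonds break, C4-O1 and S3-C8. That leaves C8 and O1 with the outer oxygen as one small molecule, and C8-O1 rises to a double bond. The other fragment keeps the thiophene on C4, with C4-N7 drawn as a triple bond, a formal plus on N7 and a formal minus on S3.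

The forecaster reasoned that S3-C8 was a long, weak bond and that sulfur would tolerate negative charge well. The forecaster judged C4-O1 to be the shorter and stronger bond, reinforced by the thienyl group on C4. The forecaster expected S3-C8 to stretch first and C4-O1 to follow in the same motion, with one transition state and no intermediate. It expected the transition state to lie central on the path because both bonds would loosen at once. The forecaster thought that the thienyl group should lower the barrier only slightly.

Now to the calculation. Barriers are counted from the minimum at the reactant end of the path; unless something else is named they are given in electronic energy, in the gas phase, at B3LYP-D3(BJ)/def2-SVP. By bond order is meant the Wiberg bond order in the IAO basis. Take C4-O1 and S3-C8 on the climb: 27% into the stretch of the path in which the bonds change, the electronic energy at B3LYP-D3(BJ)/def2-SVP in the gas phase stands at 26.7 kcal/mol above the minimum at the reactant end of the path; C4-O1 is 1.77 Å long (bond order 0.62), S3-C8 is 2.02 Å long (0.76). Which of these two bonds changes first? The blind forecast that S3-C8 would change before C4-O1 along the path does not hold: along the path C4-O1 changes before S3-C8. Where does the transition state lie? The transition state lies at 50% of the stretch of the path in which the bonds change. C4-O1 is further along than S3-C8 at the transition state.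

The climb to that point comes out as a barrier in electronic energy above the minimum at the reactant end of the path at ωB97M-V/def2-TZVP//B3LYP-D3(BJ)/def2-SVP in the gas phase that comes to 43.2 kcal/mol. Next to it stands a barrier in electronic energy above the minimum at the reactant end of the path at B3LYP-D3(BJ)/def2-SVP in the gas phase that comes to 34.8 kcal/mol. The blind forecast of 31.0 kcal/mol for the barrier in electronic energy above the minimum at the reactant end of the path at B3LYP-D3(BJ)/def2-SVP in the gas phase was 3.8 kcal/mol too low. As for position on the path, the blind forecast that the transition state would be central does not hold: judged by how far the bond changes have come at the transition state, 62% on average (under 40% early, over 60% late), the transition state is late; the per cent of the stretch says where it lies on the way, which is another measure. Does the path run in a single stage or in several? The blind forecast that the path would run in one stage holds: along the path the bonds change in one stage.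

Past the transition state, look again at C4-O1 and S3-C8: 76% into the stretch of the path in which the bonds change, the electronic energy at B3LYP-D3(BJ)/def2-SVP in the gas phase stands at 28.2 kcal/mol above the minimum at the reactant end of the path; C4-O1 is 2.29 Å long (bond order 0.07), S3-C8 is 2.47 Å long (0.24). The point at 76% of that stretch is not the path's end: its energy stands 20.0 kcal/mol above the minimum at the product end of the path. The step comes with a reaction energy of 8.2 kcal/mol in electronic energy between the minima at the two ends of the path at B3LYP-D3(BJ)/def2-SVP in the gas phase. This step's reaction energy is better taken from ωB97M-V/def2-TZVP, which on the same geometries gives +18.5 kcal/mol.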